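This ylide and this alkyne can join two ways round, so which carbon bonds to which, and how high is the barrier each way?

Let us begin with what the drawing shows. One molecule is `C=C/[CH:9]=[N+:8](\C)[CH2-:1]`. C9 carries a vinyl group and a double bond to the positive N8. N8 also carries a methyl group and the bare, negative methylene end C1. The other molecule is `CC[C:7]#[CH:5]`. C5 is the terminal carbon of the triple bond and carries a hydrogen, while C7 carries the ethyl group. Each molecule therefore brings one substituted reacting carbon and one unsubstituted one: C9 and C7 are substituted, C1 and C5 are not.

Both ends of the ylide have to bond to the alkyne, and a ring of five atoms closes: C9, N8, C1 and the two alkyne carbons. There are two ways to pair them. In the substituted carbon at unsubstituted carbon path, drawn as `C=C/[CH:9]=[N+:8](\C)[CH2-:1].CC[C:7]#[CH:5]>>C=C[C@H:9]1[N:8](C)[CH2:1][C:7](CC)=[CH:5]1`, C9-C5 forms and C1-C7 forms. The product is `C=C[C@@H:9]1[CH:5]=[C:7](CC)[CH2:1][N:8]1C`, where C5 stands between C9 and C7 in the ring. In the substituted carbon at substituted carbon path, drawn as `C=C/[CH:9]=[N+:8](\C)[CH2-:1].CC[C:7]#[CH:5]>>C=C[C@@H:9]1[N:8](C)[CH2:1][CH:5]=[C:7]1CC`, C9-C7 forms and C1-C5 forms. The product is `C=C[C@H:9]1[C:7](CC)=[CH:5][CH2:1][N:8]1C`, where C9 and C7 are direct neighbours. The vinyl and ethyl groups stand on adjacent ring atoms there. On both paths C9-N8 drops to a single bond, and C5-C7 drops from a triple to a double bond. The atoms are the same each time, and the pairing is what differs.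

What might one guess from the structures alone? The forecaster reasoned that neither orbital pairing would give a clear preference between the two orientations. The forecaster argued that the substituted carbon at substituted carbon path would bring C9 and C7 together, with the vinyl and ethyl groups side by side. The forecaster reasoned that the other path would pair each substituted carbon with a bare one, and that the two groups would end up across the ring from each other. The forecaster expected that the substituted carbon at unsubstituted carbon path would have the lower barrier.

The level here is ωB97M-V/def2-TZVP//B3LYP-D3(BJ)/def2-SVP in the gas phase and the kind of energy electronic energy, save where another is named; a barrier is measured from the separated molecules. On the two barriers, the blind forecast that the substituted carbon at unsubstituted carbon path would have the lower barrier does not hold: the barrier in electronic energy above the separated molecules at ωB97M-V/def2-TZVP//B3LYP-D3(BJ)/def2-SVP in the gas phase on the substituted carbon at substituted carbon path, 1.1 kcal/mol, and that on the substituted carbon at unsubstituted carbon path, 1.4 kcal/mol, are about the same.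

Now let us follow each path to its transition state, where the reacting atoms form a ring of five atoms. To say how far a new bond has come, we need a measure: by bond order is meant the Wiberg bond order in the IAO basis, at B3LYP-D3(BJ)/def2-SVP. C9-C5 stands at 20% of its change in bond order at the transition state of the substituted carbon at unsubstituted carbon path, and C1-C7 stands at 23% of its change in bond order. C1-C7 and C9-C5 are about equally far along at the transition state of the substituted carbon at unsubstituted carbon path. The two forming bonds have made 21% of their change in bond order on average at the transition state of the substituted carbon at unsubstituted carbon path.

Turn now to the other pairing. C9-C7 stands at 16% of its change in bond order at the transition state of the substituted carbon at substituted carbon path, and C1-C5 stands at 24% of its change in bond order. The two forming bonds have made 20% of their change in bond order on average.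

So what can we say about the choice between the two? Put the two barriers next to each other, and the barrier in electronic energy above the separated molecules at ωB97M-V/def2-TZVP//B3LYP-D3(BJ)/def2-SVP in the gas phase of the substituted carbon at unsubstituted carbon path and that of the substituted carbon at substituted carbon path lie 0.3 kcal/mol apart, which counts as about the same. The substituted carbon at substituted carbon path and the substituted carbon at unsubstituted carbon path lie too close to name a winner.

Next, let us set the two transition states beside each other, one question at a time. Where on the path do they stand? The transition state is early in both paths. How much of the bonding has happened there on each path? The mean share of their change in bond order that the two forming bonds have made at the transition state of the substituted carbon at substituted carbon path, 20%, and that at the transition state of the substituted carbon at unsubstituted carbon path, 21%, are about the same. And how evenly do the two new bonds move on each path? The synchronicity at the transition state of the substituted carbon at substituted carbon path, 0.81, is smaller than that at the transition state of the substituted carbon at unsubstituted carbon path, 0.93.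

How do the two products compare? The reaction energy in electronic energy between the separate, relaxed molecules of the two sides at ωB97M-V/def2-TZVP//B3LYP-D3(BJ)/def2-SVP in the gas phase on the substituted carbon at substituted carbon path, -83.2 kcal/mol, and that on the substituted carbon at unsubstituted carbon path, -82.8 kcal/mol, are about the same.

One more pair of numbers is worth seeing. The barrier in electronic energy above the separated molecules at B3LYP-D3(BJ)/def2-SVP in the gas phase on the substituted carbon at substituted carbon path, -1.2 kcal/mol, and that on the substituted carbon at unsubstituted carbon path, -0.4 kcal/mol, are about the same.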